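The starting molecule `[H]/N=C(/N[CH:1]=[O:5])OC` is a formamide whose nitrogen also carries a carbon with an imine nitrogen and a methoxy group. The product `[H]/N=C(/[NH+]=[C-:1][OH:5])OC` keeps that skeleton and shows a hydroxyl group on a carbon drawn with a negative formal charge, next to a positively charged nitrogen. The bond O5-H1 forms and the bond C1-H1 breaks, with the reacting atoms in a ring of three at the transition state.

Reactant end of the path, transition state, product end: in that order, the named atoms' IAO charges, at B3LYP-D3(BJ)/def2-SVP, in e: C1 0.32, 0.09, 0.00; H1 0.12, 0.36, 0.38; O5 -0.43, -0.50, -0.43. C1 is the formyl carbon, bonded to the amide nitrogen, to the carbonyl oxygen and to one hydrogen, and among the named atoms C1 has become more negative by 0.23 e on the way to the transition state, more than any other. H1 is that formyl hydrogen, which ends up on the oxygen O5 as part of the hydroxyl group; the largest shift toward positive charge among the named atoms on the way to the transition state is H1's: 0.24 e.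

Bond by bond, the Wiberg order (IAO basis, at B3LYP-D3(BJ)/def2-SVP) at the reactant end of the path, the transition state, the product end: O5-H1 0.07, 0.33, 0.84; C1-H1 0.89, 0.52, 0.01; C1-O5 1.81, 1.59, 1.26. As drawn, the bond from C1 to the amide nitrogen also changes, from single to double, but it is not included in these values or in the sums below. Both the bond to oxygen and the bond to carbon end at the same hydrogen atom, and none of the bonds that form or break is clearly ahead at the transition state: each has gone through 34% to 41% of its change in bond order. Over the bonds that form or break (O5-H1 and C1-H1), and not over those that only change their order, the synchronicity at the transition state comes to 0.90; at 1 all of them would have gone through the same share of their change in bond order. The Wiberg orders of an atom's own changing bonds, summed at the reactant end of the path, then at the transition state, then at the product end: C1 (C1-H1 and C1-O5): 2.70, 2.11, 1.27, with a value at the transition state that is neither its lowest nor its highest by as much as 0.10; H1 (O5-H1 and C1-H1): 0.96, 0.85, 0.85, with a value at the transition state that is neither its lowest nor its highest by as much as 0.10.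

For the passage of the formyl hydrogen from carbon to the neighbouring oxygen, the calculation gives a barrier of 79.2 kcal/mol in electronic energy above the minimum at the reactant end of the path at ωB97M-V/def2-TZVP//B3LYP-D3(BJ)/def2-SVP in the gas phase.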